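Let me take this one slowly. The forecaster could see the drawn structures, the list of bonds that change, the level and the medium. It could see no number from the calculation. I put myself in the same chair and look at the drawing.

Here is the whole reaction: `N/[C:1](=C\[O-])[O+]=[CH2:2].[CH4:4]>>N[CH:1](C=O)O[CH2:2][CH3:4]`. To fix the names, partner A is `[CH2:2]=[O+]/[C:1](N)=C/[O-]`, which bears C1 and C2, and partner B is `[CH4:4]`, which bears C4 and H4. I read the connections. C1 carries an amino group. C1 is doubly bonded to a carbon that bears a negatively charged oxygen. C1 is also joined to a positively charged oxygen, and that oxygen is doubly bonded to C2, a methylene end. So C1 and C2 share no direct bond, and one oxygen links them. The other molecule is only C4 with its four hydrogens, and H4 is one of them.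

What has to happen? C4-H4 breaks. C1-H4 forms. C2-C4 forms. I count the ring of reacting atoms: C1, the linking oxygen, C2, C4, H4. That makes five atoms. The product is `CCOC(N)C=O`, and it is drawn with no formal charges.

Now the forecast. The forecaster reasoned that the carbon-hydrogen bond to be cut is a very strong one with no polarization to help. It thought that a large part of that bond would have to be given up before either new bond paid anything back. It also judged that handing a hydrogen to a carbon should be costly in itself. The barrier was therefore expected to be high. The forecaster assumed that quenching the formal charges would release energy, and it reasoned that this would keep the barrier from going higher still. For the geometry, the forecaster pictured the hydrogen roughly midway in its flight, and it expected a somewhat stretched distance to the carbon that receives it. The carbon-carbon contact was expected to be still quite extended. On the position of the saddle point, the forecaster argued that the amount of bond breaking required would place it about in the middle of the path.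

That is the forecast. I commit to it as it stands and move on to the calculation.

Geometry comes next. For the saddle point the calculation gives 1.47 Å for C1-H4 and 2.25 Å for C2-C4 and 1.33 Å for C4-H4 at the transition state. For scale I want the ends of the path. On the reactant side the calculation gives C4-H4 measuring 1.10 Å at the reactant end of the path. On the product side it gives C1-H4 measuring 1.10 Å at the product end of the path and C2-C4 measuring 1.52 Å.

How far has each bond come? A convention is needed here: the bond orders are of Wiberg's kind, in the IAO basis and the charges are IAO charges, at B3LYP-D3(BJ)/def2-SVP. With that fixed, C4-H4 has made 46% of its change in bond order at the transition state. Then the two new bonds: C1-H4 has made 42% of its change in bond order, and C2-C4 has made 38% of its change in bond order. On the whole set, on average the three forming and breaking bonds stand at 42% of their change in bond order. The calculation also gives a synchronicity of 0.95 at the transition state, and the path has a single stage.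

Does charge pass between the two molecules? The calculation finds a net charge of -0.02 e on partner A at the transition state.

Now the energy. The convention once: barriers are counted from the separated molecules; unless something else is named they are given in electronic energy, in the gas phase, at ωB97M-V/def2-TZVP//B3LYP-D3(BJ)/def2-SVP. The calculation gives a barrier of 23.7 kcal/mol in electronic energy above the separated molecules at ωB97M-V/def2-TZVP//B3LYP-D3(BJ)/def2-SVP in the gas phase. How does the figure depend on the functional? On this one geometry the barrier in electronic energy above the separated molecules in the gas phase comes to 27.4 kcal/mol at B3LYP-D3(BJ)/def2-SVP, 26.1 kcal/mol at M06-2X/def2-TZVP and 23.7 kcal/mol at ωB97M-V/def2-TZVP.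

Where does the cost sit? I split the barrier into what each molecule pays to change shape and what the two get back from each other. The 24.8 kcal/mol of electronic energy to distort partner A, the 25.1 kcal/mol of electronic energy to distort partner B and the electronic interaction energy of -22.5 kcal/mol between them add up to the barrier of 27.4 kcal/mol in electronic energy above the separated molecules at B3LYP-D3(BJ)/def2-SVP in the gas phase. On the two costs, the electronic distortion energy of partner A at B3LYP-D3(BJ)/def2-SVP in the gas phase, 24.8 kcal/mol, and that of partner B, 25.1 kcal/mol, are about the same.

Now the verdicts, item by item.

On the barrier: the blind forecast of 56.0 kcal/mol for the barrier in electronic energy above the separated molecules at ωB97M-V/def2-TZVP//B3LYP-D3(BJ)/def2-SVP in the gas phase came out 32.3 kcal/mol too high.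

On the position of the saddle point: the blind forecast that the transition state would be central holds: the saddle point is central.

On C1-H4: the blind forecast of 1.48 Å for C1-H4 at the transition state came out 0.01 Å too long, which counts as a hit.

On C2-C4: the forecast of 2.20 Å for C2-C4 came out 0.05 Å too short, which counts as a hit.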